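In `[CH3:1][CH3:2].C/[CH:9]=[C:6](/C)N>>[CH2:1]=[CH2:2].C[CH2:9][CH:6](C)N`, the bonds to be made are C6-H2 and C9-H1, and the bonds to be broken are C2-H2 and C1-H1. By its class are meant the steps of two public data sets, computed anew, that share its pattern of bonds formed, broken and changed in order between the same elements. The molecule that gives up hydrogen is ethane, `[CH3:1][CH3:2]`: two carbon atoms joined by a single bond, each carrying three hydrogens. Of these six, H1 on C1 and H2 on C2 are the two that leave. C1 and C2 carry no group beyond hydrogen and each other. The second molecule is an enamine, `C/[CH:9]=[C:6](/C)N`, with a chain of four carbons and a double bond between C6 and C9. C6 bears a methyl group and an amino group and has no hydrogen. C9 bears a methyl group and one hydrogen. The two methyl groups are drawn trans across the double bond. The amino group therefore stands directly on one of the two carbons that receive a hydrogen. Each hydrogen passes between carbon atoms of different molecules: H1 from C1 to C9, and H2 from C2 to C6. Both transfers belong to the same step as drawn. At the saddle point the reacting atoms form a ring of six atoms, running C1, C2, H2, C6, C9, H1 and back to C1. C2-C1 rises to a double bond, and C6-C9 drops to a single bond. The products are ethene, `[CH2:1]=[CH2:2]`, with its new double bond between C1 and C2, and a saturated amine, `C[CH2:9][CH:6](C)N`, in which C6 now bears the former H2 beside its methyl and amino groups and C9 is a methylene carbon bearing the former H1. On geometries from B3LYP-D3(BJ)/def2-SVP throughout: electronic energies in the gas phase, with barriers from the separated molecules. Between B3LYP/def2-SVP and B3LYP-D3(BJ)/def2-SVP this step's barrier moves by -5.7 kcal/mol: from 58.0 kcal/mol to 52.3 kcal/mol. Among the 71 steps of its class computed alike the median move is -5.7 kcal/mol; between -6.9 kcal/mol and -4.7 kcal/mol lie eight of ten: this step lies inside that span. What to allow for on a next step of this class computed alike: 1.2 kcal/mol around the barrier at B3LYP/def2-SVP with the class's median added, as in eight of ten or more of these steps. For this step too the sum came within the allowance: 52.3 kcal/mol, 0.0 kcal/mol from its barrier at B3LYP-D3(BJ)/def2-SVP; taken as it is, the barrier at B3LYP/def2-SVP misses that at B3LYP-D3(BJ)/def2-SVP by 5.7 kcal/mol; this step is one of the 71 steps counted.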